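`COc1cccc(/[CH:8]=[CH:1]/[O:5][CH2:9][CH:6]=[CH2:2])c1`

In this ether, an aryl ring with a methoxy group meta to its point of attachment sits on C8, one end of the carbon-carbon double bond between C8 and C1. C1 carries O5, and O5 carries C9, the methylene carbon of an allyl group whose other end is the terminal methylene C2, joined to C6 by a double bond. The reaction as drawn is `COc1cccc(/[CH:8]=[CH:1]/[O:5][CH2:9][CH:6]=[CH2:2])c1>>COc1cccc([C@H:8]([CH2:2][CH:6]=[CH2:9])[CH:1]=[O:5])c1`. The step drawn here, read from left to right, is a Claisen-type [3,3]-sigmatropic rearrangement of an allyl vinyl or allyl aryl ether, sulfide or amine. The drawing calls for one new carbon-carbon bond: C8-C2 forms. It also calls for the loss of one carbon-oxygen bond: O5-C9 breaks. C1-O5 rises to a double bond and C8-C1 drops to a single bond, which leaves C1 as the carbon of an aldehyde group. C9-C6 rises to a double bond and C6-C2 drops to a single bond, which leaves an allyl group on C8, next to the aryl ring.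

The saddle point and the minima on both sides were optimised at B3LYP-D3(BJ)/def2-SVP. At the saddle point the reacting atoms form a ring of six atoms, in a chair. Every other level in this discussion is a single point on those geometries. How high is the barrier, what is the reaction energy, and how far do these numbers differ from level to level? What follows is electronic energy at B3LYP-D3(BJ)/def2-SVP in the gas phase, with each barrier counted from the reactant at its lowest located minimum, wherever nothing else is named. The calculation places the saddle point at a barrier of 25.9 kcal/mol at B3LYP-D3(BJ)/def2-SVP in the gas phase, in electronic energy, above the reactant at its lowest located minimum. For the overall step it gives a -12.5 kcal/mol reaction energy at B3LYP-D3(BJ)/def2-SVP in the gas phase, in electronic energy, between the reactant and the product, each at its lowest located minimum.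

The first change touches the basis set alone, and the single point is B3LYP-D3(BJ)/def2-TZVP. The saddle point now stands at a barrier of 24.4 kcal/mol at B3LYP-D3(BJ)/def2-TZVP//B3LYP-D3(BJ)/def2-SVP in the gas phase, in electronic energy, above the reactant at its lowest located minimum. The step carries a -12.7 kcal/mol reaction energy at B3LYP-D3(BJ)/def2-TZVP//B3LYP-D3(BJ)/def2-SVP in the gas phase, in electronic energy, between the reactant and the product, each at its lowest located minimum. As a shift, in electronic energy in the gas phase, the change from B3LYP-D3(BJ)/def2-SVP to B3LYP-D3(BJ)/def2-TZVP//B3LYP-D3(BJ)/def2-SVP lowers the barrier, counted from the reactant at its lowest located minimum, by 1.5 kcal/mol.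

Next the functional changes while the basis set of the geometry's level stays, which leads to PBE0-D3(BJ)/def2-SVP. Here the saddle point stands at a barrier of 28.8 kcal/mol at PBE0-D3(BJ)/def2-SVP//B3LYP-D3(BJ)/def2-SVP in the gas phase, in electronic energy, above the reactant at its lowest located minimum. The step comes with a -13.7 kcal/mol reaction energy at PBE0-D3(BJ)/def2-SVP//B3LYP-D3(BJ)/def2-SVP in the gas phase, in electronic energy, between the reactant and the product, each at its lowest located minimum. For this pair of levels, in electronic energy in the gas phase, the change from B3LYP-D3(BJ)/def2-SVP to PBE0-D3(BJ)/def2-SVP//B3LYP-D3(BJ)/def2-SVP raises the barrier, counted from the reactant at its lowest located minimum, by 2.9 kcal/mol.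

The same functional with the other basis set is PBE0-D3(BJ)/def2-TZVP. The calculation now has a barrier of 27.5 kcal/mol at PBE0-D3(BJ)/def2-TZVP//B3LYP-D3(BJ)/def2-SVP in the gas phase, in electronic energy, above the reactant at its lowest located minimum. On the product side stands a -13.5 kcal/mol reaction energy at PBE0-D3(BJ)/def2-TZVP//B3LYP-D3(BJ)/def2-SVP in the gas phase, in electronic energy, between the reactant and the product, each at its lowest located minimum. Stated as a shift once again, in electronic energy in the gas phase, the change from B3LYP-D3(BJ)/def2-SVP to PBE0-D3(BJ)/def2-TZVP//B3LYP-D3(BJ)/def2-SVP raises the barrier, counted from the reactant at its lowest located minimum, by 1.6 kcal/mol.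

One further functional remains, with the basis set of the geometry's level: ωB97X-D/def2-SVP. The saddle point then stands at a barrier of 32.7 kcal/mol at ωB97X-D/def2-SVP//B3LYP-D3(BJ)/def2-SVP in the gas phase, in electronic energy, above the reactant at its lowest located minimum. The step carries a -15.2 kcal/mol reaction energy at ωB97X-D/def2-SVP//B3LYP-D3(BJ)/def2-SVP in the gas phase, in electronic energy, between the reactant and the product, each at its lowest located minimum. For this last pair, in electronic energy in the gas phase, the change from B3LYP-D3(BJ)/def2-SVP to ωB97X-D/def2-SVP//B3LYP-D3(BJ)/def2-SVP raises the barrier, counted from the reactant at its lowest located minimum, by 6.8 kcal/mol.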